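Let us stand at the reactant end of the path, with the two partners on the board and every label in place: `N#Cc1ccc([N:3]=[N+:2]=[N-:5])cc1.c1cc([C:4]#[CH:1])co1>>N#Cc1ccc(-[n:3]2[n:2][n:5][cH:1][c:4]2-c2ccoc2)cc1`. The step drawn here, read from left to right, is a 1,3-dipolar cycloaddition of an azide to an alkyne.

We read the azide from the ring outward. N3 is bonded to the benzene ring, at the carbon opposite the cyano group; N3 is joined to N2, and N2 to N5, the terminal nitrogen. As drawn, N2 carries a formal plus charge and N5 a formal minus charge. Now the alkyne. C4 carries the furan ring, C1 carries the hydrogen, and C4-C1 is drawn as a triple bond.

We compare the two sides of the arrow. Two bonds form: N3-C4 and N5-C1. The product as drawn has a new five-membered ring of three nitrogens and two carbons. In it, the benzene ring is bonded to N3, the furan ring is bonded to C4, and the hydrogen stays on C1. N2-N5 and C4-C1 both end up inside that ring.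

We fix our terms as we set out along the path. Here the level is B3LYP-D3(BJ)/def2-SVP in the gas phase, energies are told in electronic energy and a barrier is measured from the complex of the two partners, save where something else is named. The bond orders are of Wiberg's kind, in the IAO basis and the charges are IAO charges.

We keep our eyes on two pairs of atoms, N3 with C4 and N5 with C1. 1% of the way along the stretch of the path in which the bonds change, the electronic energy at B3LYP-D3(BJ)/def2-SVP in the gas phase lies 14.1 kcal/mol above the complex of the two partners; N3-C4 measures 2.57 Å (bond order 0.05), N5-C1 measures 2.43 Å (0.08).

Where does the transition state lie? The transition state comes at 27% of the stretch of the path in which the bonds change. And how far have the two forming bonds moved there? The two forming bonds have made 22% of their change in bond order at the transition state, on average: by that measure (under 40% early, over 60% late) it is early; where it lies on the way, in per cent of the stretch, is another measure. How high is that saddle point? The climb comes out as a 21.1 kcal/mol barrier at B3LYP-D3(BJ)/def2-SVP in the gas phase, in electronic energy, above the complex of the two partners. Beside it stands a 25.9 kcal/mol barrier at ωB97M-V/def2-TZVP//B3LYP-D3(BJ)/def2-SVP in the gas phase, in electronic energy, above the complex of the two partners.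

We return to N3 with C4 and N5 with C1, now at the saddle point itself. 27% of the way along the stretch of the path in which the bonds change, the electronic energy at B3LYP-D3(BJ)/def2-SVP in the gas phase lies 21.1 kcal/mol above the complex of the two partners; N3-C4 measures 2.35 Å (bond order 0.20), N5-C1 measures 2.05 Å (0.37). From the point at 27% of that stretch the energy has 80.5 kcal/mol yet to fall to the minimum at the product end of the path. The calculation gives a reaction energy of -59.4 kcal/mol at B3LYP-D3(BJ)/def2-SVP in the gas phase, in electronic energy, between the minima at the two ends of the path.

Do N3-C4 and N5-C1 change together or one after the other? Along the path N3-C4 lags behind N5-C1. Each bond has its own mark on the stretch. N5-C1 has made half of its change by 43% of the stretch of the path in which the bonds change, and N3-C4 has made half of its change by 63% of that stretch. Along the path the bonds change in one stage.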